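Which bonds have to be made and broken in `C[C@@:3]1(Cl)[CH:6]=[CH:9][C:7]1=O>>C/[C:3](Cl)=[CH:6]/[CH:9]=[C:7]=O`?

As drawn, from left to right, this step is an electrocyclic ring opening of a cyclobutenone to a vinylketene.

C7-C3 breaks, and it is the one connection between atoms that is lost. No bond forms between atoms that stand unconnected in the reactant. The other changes in the drawing are changes of bond type: C6-C3 rises to a double bond, C9-C6 drops to a single bond, and C7-C9 rises to a double bond. The reactant is a ring of four carbons holding a ketone group and one carbon-carbon double bond. The product is an open chain of four carbons, with a ketene unit at its end. C3 carries a methyl group and a chlorine; in the reactant it is a stereocentre bonded to C6 and C7, and in the product the chlorine is drawn on the same side of C6-C3 as C9. C6 and C9 each carry one hydrogen, and C7 carries the oxygen.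

Reaction energies are differences between the reactant and the product, each at its lowest located minimum; the geometries come from B3LYP-D3(BJ)/def2-SVP and stay the same at both levels; the comparison is of electronic energies in the gas phase. The reaction energy of this step is -8.9 kcal/mol at B3LYP-D3(BJ)/def2-SVP, -4.9 kcal/mol at ωB97M-V/def2-TZVP: a shift of +4.0 kcal/mol. For this class (919 counted steps), shifts run from +1.2 kcal/mol to +4.1 kcal/mol in eight cases of ten, with a median of +2.6 kcal/mol; this step, one of those counted, lies inside that span. Given a further step of the class, add 2.6 kcal/mol to the value at B3LYP-D3(BJ)/def2-SVP, and the result estimates its reaction energy at ωB97M-V/def2-TZVP, allowing 1.5 kcal/mol, that span's farthest reach from its median; what the margin covers is the shift's spread among the counted steps, not the error of either level. This step by the rule: -8.9 kcal/mol plus 2.6 kcal/mol comes to -6.3 kcal/mol, against -4.9 kcal/mol at ωB97M-V/def2-TZVP, a gap of 1.4 kcal/mol, inside the margin.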